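`C[C:8]1=[CH:5][C@H:2]2[C:10](c3ccccc3)=[CH:3][C@@H:4]1[C:7](=O)[O:6]2`

The bonds that have to go are C4-C7 and C2-O6, in this reaction as drawn: `C[C:8]1=[CH:5][C@H:2]2[C:10](c3ccccc3)=[CH:3][C@@H:4]1[C:7](=O)[O:6]2>>O=[C:7]=[O:6].C[c:8]1[cH:4][cH:3][c:10](-c2ccccc2)[cH:2][cH:5]1`.

As drawn, from left to right, this step is a retro-Diels-Alder loss of carbon dioxide from the bicyclic adduct of a 2-pyrone and an alkyne.

The reactant is a bicycle with two bridgehead carbons, C2 and C4, each carrying one hydrogen. Three bridges of two atoms join them. The first runs from C2 through C5 and C8 to C4, with the double bond C8-C5; C8 bears a methyl group and C5 a hydrogen. The second runs from C2 through C10 and C3 to C4, with the double bond C3-C10; C10 bears a phenyl group and C3 a hydrogen. The third is the lactone bridge: the carbonyl carbon C7 is joined to C4 and to the ring oxygen O6, and O6 is joined to C2.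

No bond forms between atoms that were apart in the reactant. C4-C7 breaks and C2-O6 breaks, and the lactone bridge leaves as one molecule, carbon dioxide. In that molecule O6-C7 rises to a double bond, beside the carbonyl group that C7 already carries. The six carbons C2, C5, C8, C4, C3 and C10 stay joined in their ring. C4-C3, C4-C8, C10-C2 and C2-C5, drawn single in the reactant, gain double-bond character, while C3-C10 and C8-C5, drawn double in the reactant, become bonds of the new benzene ring. That ring is what is new in the second product: the methyl group on C8 and the phenyl group on C10 stand across the ring from each other, and C2, C3, C4 and C5 each bear a hydrogen. The phenyl ring itself has no bond on the list of changes.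

Both barriers count from the reactant at its lowest located minimum, at B3LYP-D3(BJ)/def2-SVP, with geometries and harmonic frequencies of that level, as an ideal gas at 298.15 K and 1 atm; in this class one molecule passes through the saddle point. From electronic to Gibbs free energy a barrier adds three changes: zero-point energy, thermal enthalpy, and entropy times minus the temperature. This reaction's barrier: 14.9 kcal/mol in electronic energy, 12.8 kcal/mol in free energy; the correction is -2.1 kcal/mol. The entropy term alone comes to -0.4 kcal/mol: a single molecule keeps its translation and nearly all its rotation on the way to the saddle point. Four in five of 163 counted reactions of the class show a correction from -2.2 kcal/mol to -1.5 kcal/mol, median -1.9 kcal/mol; here it lies inside that range. For a further reaction of the class: its electronic barrier less 1.9 kcal/mol, margin 0.4 kcal/mol: enough in at least four of five counted reactions. Here: 14.9 kcal/mol less 1.9 kcal/mol leaves 13.0 kcal/mol, against 12.8 kcal/mol computed: 0.2 kcal/mol apart, inside the margin.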